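On seeing `CC(=O)[NH:1][CH2:8][CH2:5]C`, the forecaster thought of a carbon giving up two of its groups at once. The drawn structures say this much. C8 sits next to the amide nitrogen N1 and carries H8 and the ethyl group, which is attached through C5. In the products, `CC(=O)[NH+:1]=[CH-:8]` and `C[CH3:5]`, C5-C8 breaks, C8-H8 breaks, and C5-H8 forms. The three reacting atoms C8, C5 and H8 make a ring of three atoms at the transition state.

The forecaster reasoned that two strong single bonds would be given up while only one would be made. It reasoned that the lone pair on nitrogen should steady the carbon left behind, but that the acetyl group would compete for the same lone pair. The products were therefore expected to lie high above the reactant. The forecaster argued that a carbon steadied by nitrogen would need some push to go back into ethane, so that a reverse barrier should come on top of the reaction energy. That reasoning is how the forecaster pictured the forward barrier.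

On the geometry, the forecaster assumed that so costly a step should have a transition state looking like the products. It thought that the bond between C5 and C8 should be largely broken. It pictured H8 as still bridging the two carbons but leaning toward C5, so that the new bond to C5 would remain clearly longer than a normal bond between carbon and hydrogen. The forecaster concluded that the transition state would be late.

The saddle point and the energies at ωB97X-D3/def2-TZVP are those of the data set of Grambow, Pattanaik and Green: electronic energies in the gas phase, each side as the set optimised it, the molecules of a side together as one complex. The set checked that the motion of the imaginary mode fits the bonds that change and reports no path followed down from the saddle point. Bond orders (Wiberg, IAO basis) and IAO charges are ours, at B3LYP-D3(BJ)/def2-SVP on the set's geometries, as is any energy named at that level.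

Take the carbon-carbon bond to begin with. The optimised reactant has C5-C8 at 1.53 Å in the reactant, and the saddle point has C5-C8 at 2.23 Å at the transition state. For this distance, the forecast of 2.20 Å for C5-C8 was 0.03 Å too short, which counts as a hit.

Next comes the hydrogen that changes partners. The products show C5-H8 at 1.09 Å in the products' complex, and the computed saddle point geometry has C5-H8 at 1.33 Å at the transition state. The forecast of 1.30 Å for C5-H8 was 0.03 Å too short, which counts as a hit. On the other side of H8, the calculation finds that C8-H8 at the transition state, 1.23 Å, is shorter than C5-H8, 1.33 Å. The guess that H8 would lean toward C5 therefore does not hold.

The bond orders say how much of each bond is there at the saddle point. The calculation puts them at a bond order of 0.51 for C5-C8 at the transition state and a bond order of 0.37 for C5-H8. Between C8 and H8 there is a bond order of 0.57 for C8-H8. The neighbouring bond to nitrogen shows a bond order of 1.23 for C8-N1. Expressed as shares of the whole change, C5-C8 has made 50% of its change in bond order, and C5-H8 has made 39% of its change in bond order. For the third bond, C8-H8 has made 40% of its change in bond order. Over the set, the three forming and breaking bonds have made 43% of their change in bond order on average. On the look of the transition state, the blind forecast that the transition state would be late does not hold: the saddle point is central.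

Now the energies. The step comes out with a reaction energy of 72.2 kcal/mol. For the way back the computed figure is a reverse barrier of 17.7 kcal/mol above the products' complex. In the forward direction the reaction has a barrier above the reactant that comes to 89.9 kcal/mol. Here the blind forecast of 100.0 kcal/mol for the barrier was 10.1 kcal/mol too high.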